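Look at the two reactants with nothing but the drawings in front of you. The forecaster thought at once of an insertion, and it reasoned that the small ring would open to take up the second molecule. Here is the step with its labels: `C[C:1]1(O)N[C:9]1=O.O=[C:5]=[NH:8]>>C[C:1]1(O)N[C:9](=O)[NH:8][C:5]1=O`. The reactant `C[C:1]1(O)N[C:9]1=O` holds a ring of three atoms, and C1 in it carries a methyl group and a hydroxyl group. The other reactant is `O=[C:5]=[NH:8]`. What must change between the two drawings? C1-C9 breaks. C1-C5 forms. N8-C9 forms. The product `C[C:1]1(O)N[C:9](=O)[NH:8][C:5]1=O` holds a ring of five atoms, and the reacting atoms C1, C5, N8 and C9 make a ring of four at the saddle point.

Now the reasoning toward the guesses. The forecaster argued that the groups on C1 would support positive character there as C1-C9 stretches. It reasoned that the acyl end at C9 could take up the electrons that go the other way. The forecaster expected three bond changes to be hard to coordinate while the cumulene bends and the ring opens, and it guessed a height for the barrier on that ground. What about the position of the transition state? The forecaster thought that a large release of energy would pull the transition state toward the reactant side. It held that C1-C9 would have to stretch considerably for the new bonds to engage, so that the transition state should be central. The forecaster expected a markedly stretched C1-C9, and it guessed that C1-C5 would be a little longer than that.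

What does the calculation give for the geometry? The saddle point shows lengths of 2.45 Å for C1-C5 and 1.71 Å for N8-C9 and 1.68 Å for C1-C9 at the transition state. You will want to know how the bonding stands at those distances, and for that you need a convention: the charges are IAO charges and the bond orders are of Wiberg's kind, in the IAO basis, at B3LYP-D3(BJ)/def2-SVP on the data set's geometries. On how far each bond has come: C1-C5 has made 14% of its change in bond order at the transition state, N8-C9 has made 53% of its change in bond order, and C1-C9 has made 34% of its change in bond order. For the average over them, the three forming and breaking bonds have made 34% of their change in bond order on average. The calculation also gives a synchronicity of 0.71 at the transition state.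

How high is the saddle point? A word on the convention comes before any energy: the level is B3LYP-D3/TZVP in the gas phase and the energies are given in electronic energy, unless something else is named; a barrier is counted from the separate reactants, each as the data set optimised it on its own. The energies are the RGD1 data set's own, at B3LYP-D3/TZVP; the set assigned the saddle point to this reaction with a trained classifier and reports no path followed from it at a DFT level; bond orders and charges are ours, at B3LYP-D3(BJ)/def2-SVP on the data set's geometries. The calculation gives a 46.7 kcal/mol barrier in electronic energy at B3LYP-D3/TZVP in the gas phase (above the separate reactants, each as the data set optimised it on its own). For the two sides of the step it gives a reaction energy of -63.3 kcal/mol in electronic energy at B3LYP-D3/TZVP in the gas phase (between the molecules of the two sides, each as the data set optimised it on its own). For the back reaction it gives a 110.0 kcal/mol reverse barrier in electronic energy at B3LYP-D3/TZVP in the gas phase (above the product as the data set optimised it on its own).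

Now go through the guesses one at a time with me. On the barrier: the blind forecast of 32.0 kcal/mol for the barrier in electronic energy at B3LYP-D3/TZVP in the gas phase (above the separate reactants, each as the data set optimised it on its own) came out 14.7 kcal/mol too low. On where the transition state lies: the blind forecast that the transition state would be central does not hold: this is an early transition state. On the new carbon-carbon bond: the blind forecast of 2.15 Å for C1-C5 at the transition state came out 0.30 Å too short. On the ring bond that opens: the forecast of 2.05 Å for C1-C9 came out 0.37 Å too long.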